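Which bonds change when this cation closes to a ring, and what barrier does the step have?

The groups at the reacting atoms can be read off `[OH+]=C([CH:4]=[CH2:5])[C:3](Cl)=[CH2:2]>>OC1=[C:3](Cl)[CH2:2][CH2:5][CH+:4]1`: C3 bears a chlorine atom and is bonded to the carbonyl carbon, C4 bears one hydrogen and is bonded to that same carbonyl carbon, and C2 and C5 are unsubstituted methylene ends. The step drawn here, read from left to right, is a Nazarov cyclisation.

The reactant is an open chain of five carbon atoms, running C2, C3, the carbonyl carbon, C4, C5. The oxygen on the carbonyl carbon bears one hydrogen and the positive formal charge, so the cation is a protonated ketone. Two carbon-carbon double bonds flank the carbonyl carbon, C3-C2 on one side and C5-C4 on the other. The two arms differ in one respect only: the arm ending in C2 carries the chlorine atom on its inner carbon, and the arm ending in C5 carries hydrogen there.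

The two methylene ends of the chain are the atoms that join, and C5-C2 forms. C5-C4 drops to a single bond, and C3-C2 drops to a single bond. No bond breaks outright in this step, and the bond from C3 to chlorine is drawn alike on both sides.

The product is a ring of five carbon atoms. Its oxygen is a hydroxyl group on the former carbonyl carbon, which is now double-bonded to the chlorine-bearing C3; C2 and C5 are neighbouring methylene groups, and the positive formal charge stands on C4, which keeps its one hydrogen.

Both barriers count from the reactant at its lowest located minimum, at B3LYP-D3(BJ)/def2-SVP in the gas phase, with geometries and harmonic frequencies of that level; in this class one molecule passes through the saddle point.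

Vibrations keep half a quantum each even at absolute zero: the zero-point energy; its change on the way to the saddle point goes into the barrier.

A correction of -0.5 kcal/mol leads from 20.6 kcal/mol in electronic energy to 20.1 kcal/mol with zero-point energy.

133 reactions counted for the class: a median correction of -0.8 kcal/mol, four in five between -1.0 kcal/mol and -0.5 kcal/mol.

For a further reaction of the class: its electronic barrier less 0.8 kcal/mol, margin 0.3 kcal/mol: enough in at least four of five counted reactions.

20.6 kcal/mol less 0.8 kcal/mol leaves 19.8 kcal/mol; computed: 20.1 kcal/mol; the gap, 0.3 kcal/mol, lies inside the margin.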